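`C1CC[C:1]([CH:5]=[O:3])=[C:6]([CH3:7])C1>>C1CC/[C:1](=[CH:5]/[OH:3])[C:6](=[CH2:7])C1`

`N#C[C:5]([C:1]1=[C:6]([CH3:7])CCCC1)=[O:3]>>N#C/[C:5](=[C:1]1\CCCC[C:6]1=[CH2:7])[OH:3]`

Read from left to right, both reactions drawn here are of one class: each is a [1,5] sigmatropic shift of hydrogen from a methyl group, cis to the carbonyl group, to the oxygen of an enone or enal, giving a dienol.

Both the hydrogen member and the cyano member start from the same ring: six carbons with one double bond in it. In each molecule that double bond joins C1 and C6. C6 carries the methyl carbon C7, and H7 is one of the three hydrogens on C7. C1 carries the carbonyl carbon C5, which is double-bonded to O3. In both reactions the H7-C7 bond breaks and the H7-O3 bond forms. The double bonds shift in the same step: C7-C6 rises to a double bond, C6-C1 drops to a single bond, C1-C5 rises to a double bond, and C5-O3 drops to a single bond.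

The one change between the two molecules is the group on C5: a hydrogen in the hydrogen member, a cyano group in the cyano member. That carbon gains no new neighbour and loses none, and it is bonded directly to O3, the atom that receives H7. The products are dienols. Their ring carries a methylene end, C7, on C6, and C1 is double-bonded to C5 outside the ring. C5 holds the new hydroxyl group beside its hydrogen or cyano group.

Electronic energy and the level B3LYP-D3(BJ)/def2-SVP apply to every barrier here; for either member a barrier is the height above the reactant at its lowest located minimum; the geometries come from the gas phase for both media; two barriers that lie 1.0 kcal/mol or less apart count as too close to call.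

In the gas phase the barrier is 30.2 kcal/mol for the hydrogen member and 27.5 kcal/mol for the cyano member; between the two lies a gap of 2.7 kcal/mol, the cyano member being the lower.

The barriers in a conductor-like polarizable continuum model of acetonitrile are 32.1 kcal/mol for the hydrogen member and 27.6 kcal/mol for the cyano member; between the two lies a gap of 4.5 kcal/mol, the cyano member being the lower.

Between the gas phase and the conductor-like model of acetonitrile the two barriers move by +1.9 kcal/mol (the hydrogen member) and +0.1 kcal/mol (the cyano member); with its sign, as the cyano member's barrier less the hydrogen member's, the gap reads -2.7 kcal/mol and then -4.5 kcal/mol: a move of 1.8 kcal/mol.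

Taking the counted pairs of the class together, 199 pairs of 138 reactions, the sizes of the moves have these medians: 1.2 kcal/mol for a barrier, 0.2 kcal/mol for a gap; for eight of ten gaps the move is 0.5 kcal/mol or less; 77 of the pairs have a gap that is called in the gas phase: in the conductor-like model of acetonitrile the order is kept in 65 of these, turned round in none and too close to call in 12; this pair is one of those counted.

Should a further pair of this class come up, the gap in the conductor-like model of acetonitrile is usually found within 0.5 kcal/mol of the gap in the gas phase; a single barrier is another matter: its median move, 1.2 kcal/mol, is at least twice the gap's, 0.2 kcal/mol; these numbers are on the change of medium alone, not on how true the continuum model is.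

This pair's own move of the gap, 1.8 kcal/mol, lies beyond the 0.5 kcal/mol that covers eight cases of ten; the cyano member has the lower barrier in the gas phase and in the conductor-like model of acetonitrile alike: the order holds.

How often such an estimate holds was counted on some computed cases of the class; for further cases it may hold less often.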